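`O=[C:3]1[O:9][CH2:1]C[NH:4]1`

Let me trace the ring in which the bonds change. I start at H1 and walk on: H1, C1, O9, C3, N4, H4, and back to H1. At the saddle point these reacting atoms form a ring of six. That is my frame for everything else.

Now the molecule itself. The reactant is `O=[C:3]1[O:9][CH2:1]C[NH:4]1`. It is a five-membered cycle with a carbonyl carbon held between an oxygen and a nitrogen. N4 carries H4. C1 carries H1 and is bonded to O9. O9 is bonded to C3, and C3 to N4.

What must happen? I read the products: `[H][H]` and `O=[C:3]=[N:4]C[CH:1]=[O:9]`. The two hydrogens leave as a pair. H4-H1 forms. C1-H1 breaks and N4-H4 breaks. The cycle opens as well. C3-O9 breaks. That makes three bonds that break and one that forms. C1-O9 rises to a double bond, which leaves an aldehyde end. C3-N4 rises to a double bond, which leaves an isocyanate end. The whole step is `O=[C:3]1[O:9][CH2:1]C[NH:4]1>>[H][H].O=[C:3]=[N:4]C[CH:1]=[O:9]`.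

I commit to that reading and turn to the energy. How high is the saddle point above the reactant minimum? How much does the answer depend on the level named with it? I need a convention before any number: barriers are counted from the minimum at the reactant end of the path; unless something else is named they are given in electronic energy, in the gas phase, at B3LYP-D3(BJ)/def2-SVP.

At the geometry's own level the computed profile has a barrier in electronic energy above the minimum at the reactant end of the path at B3LYP-D3(BJ)/def2-SVP in the gas phase that comes to 90.8 kcal/mol. The two ends of the path are separated by a 37.6 kcal/mol reaction energy in electronic energy between the minima at the two ends of the path at B3LYP-D3(BJ)/def2-SVP in the gas phase.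

Now I go through the other names, one after another. A single point yields a barrier in electronic energy above the minimum at the reactant end of the path at B3LYP/def2-SVP//B3LYP-D3(BJ)/def2-SVP in the gas phase that comes to 92.5 kcal/mol. For the term that sets these two names apart, at B3LYP-D3(BJ)/def2-SVP, in electronic energy, the D3(BJ) dispersion term lowers the barrier, counted from the minimum at the reactant end of the path, by 1.8 kcal/mol. The step's energy balance is now a 37.2 kcal/mol reaction energy in electronic energy between the minima at the two ends of the path at B3LYP/def2-SVP//B3LYP-D3(BJ)/def2-SVP in the gas phase.

Now the next name on my list. Here the calculation finds a barrier in electronic energy above the minimum at the reactant end of the path at M06-2X/def2-TZVP//B3LYP-D3(BJ)/def2-SVP in the gas phase that comes to 97.6 kcal/mol. Against the starting level, going from B3LYP-D3(BJ)/def2-SVP to M06-2X/def2-TZVP//B3LYP-D3(BJ)/def2-SVP, in electronic energy in the gas phase, raises the barrier, counted from the minimum at the reactant end of the path, by 6.8 kcal/mol. The ends of the path come with a 40.5 kcal/mol reaction energy in electronic energy between the minima at the two ends of the path at M06-2X/def2-TZVP//B3LYP-D3(BJ)/def2-SVP in the gas phase.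

One level remains. What does it say of the same saddle point? I get a barrier in electronic energy above the minimum at the reactant end of the path at ωB97M-V/def2-TZVP//B3LYP-D3(BJ)/def2-SVP in the gas phase that comes to 94.7 kcal/mol. The products' side gives a 41.1 kcal/mol reaction energy in electronic energy between the minima at the two ends of the path at ωB97M-V/def2-TZVP//B3LYP-D3(BJ)/def2-SVP in the gas phase. As for the shift, going from B3LYP-D3(BJ)/def2-SVP to ωB97M-V/def2-TZVP//B3LYP-D3(BJ)/def2-SVP, in electronic energy in the gas phase, raises the barrier, counted from the minimum at the reactant end of the path, by 3.9 kcal/mol.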